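Let us put the step on the board and read it slowly: `C=C/[CH:3]=[N+:6](/C)[O-:1].FC[C:5]#[CH:2]>>C=C[C@H:3]1[N:6](C)[O:1][C:5](CF)=[CH:2]1`. Take the left-hand molecule. C3 carries a vinyl group and one hydrogen, and it is double-bonded to N6. N6 carries a methyl group and a formal positive charge, and O1, attached to N6, carries the formal negative charge. Now the right-hand molecule. C5 carries a fluoromethyl group, and C2, at the other end of the triple bond, carries one hydrogen. As drawn, from left to right, this step is a 1,3-dipolar cycloaddition of a nitrone to an alkyne.

In the drawn product, C3-C2 and O1-C5 are the two new bonds. The new bond C3-C2 links the vinyl-bearing carbon to the terminal alkyne carbon, and the new bond O1-C5 links the oxygen to the carbon bearing the fluoromethyl group. The ring in that product holds five atoms: O1, N6, C3, C2 and C5. C3-N6 drops to a single bond, C2-C5 is drawn as a double bond, and the formal charges on N6 and O1 are gone. The vinyl group stays on C3, the methyl group on N6 and the fluoromethyl group on C5.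

We need two conventions on the board. One for the energies: unless the sentence names something else, read every energy as electronic energy at B3LYP-D3(BJ)/def2-SVP in the gas phase and every barrier as measured from the complex of the two partners. One for the bonds: bond orders are Wiberg bond orders in the IAO basis.

Let us look at C3 and C2, and at O1 and C5. Once 25% of the stretch of the path in which the bonds change lies behind, the electronic energy at B3LYP-D3(BJ)/def2-SVP in the gas phase has come to 13.0 kcal/mol above the complex of the two partners; C3-C2 measures 2.36 Å (bond order 0.17), O1-C5 measures 2.24 Å (0.17).

Where does the transition state lie? The transition state comes at 41% of the stretch of the path in which the bonds change. How high does it stand? The calculation puts it at a 15.9 kcal/mol barrier in electronic energy above the complex of the two partners at B3LYP-D3(BJ)/def2-SVP in the gas phase. Beside it stands a 17.9 kcal/mol barrier in electronic energy above the complex of the two partners at ωB97M-V/def2-TZVP//B3LYP-D3(BJ)/def2-SVP in the gas phase.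

Is this transition state early or late? Early or late is judged here by the bond orders: on average the two forming bonds have come 33% of their way at the transition state (early under 40%, late over 60%), which makes it early; the place on the way, in per cent of the stretch, is a second measure. The path runs in one stage.

Now we return to the atom pairs C3 and C2, O1 and C5. Once 75% of the stretch of the path in which the bonds change lies behind, the electronic energy at B3LYP-D3(BJ)/def2-SVP in the gas phase has come to 3.4 kcal/mol below the complex of the two partners; C3-C2 measures 1.74 Å (bond order 0.82), O1-C5 measures 1.74 Å (0.73).

The path goes on beyond the point at 75% of that stretch: the energy there is still 33.2 kcal/mol above the minimum at the product end of the path. The step comes out with a -36.6 kcal/mol reaction energy in electronic energy between the minima at the two ends of the path at B3LYP-D3(BJ)/def2-SVP in the gas phase.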